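`COc1cccc[c:6]1[O:9][C:2](SC)=[S:3]>>COc1cccc[c:6]1[S:3][C:2](SC)=[O:9]`

`CS[C:2](=[S:3])[O:9][c:6]1ccccc1C(C)=O>>CS[C:2]([S:3][c:6]1ccccc1C(C)=O)=[O:9]`

The two reactions drawn here belong to one class: read from left to right, each is a 1,3 shift of an aryl group from oxygen to sulfur in O-aryl thiono compounds.

The single change between the two structures is one ring substituent: a methoxy group in the methoxy member, an acetyl group in the acetyl member. Each reactant has a benzene ring whose carbon C6 carries the oxygen O9. That oxygen is bonded to the thiocarbonyl carbon C2. C2 has a double bond to the sulfur S3 and a single bond to a second sulfur, which carries a methyl group. In both reactions, C6-S3 forms and C6-O9 breaks. As drawn, O9-C2 rises to a double bond and C2-S3 drops to a single bond. The changed group sits on the ring carbon directly next to C6, an atom that gains one bond and loses another. The methoxy group is attached to the ring through its oxygen, the acetyl group through its carbonyl carbon, and neither group has a bond that changes in the drawing. In each product, the ring is bonded through S3 to C2, now a carbonyl carbon with a double bond to O9. C2 keeps its methyl-bearing sulfur, and the methoxy or acetyl group stays on its ring carbon.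

The geometries come from B3LYP-D3(BJ)/def2-SVP for both levels; for either member a barrier is the height above the reactant at its lowest located minimum; the barriers are given in electronic energy, in the gas phase; a gap is called only where it is larger than 1.0 kcal/mol.

For the methoxy member the barrier at B3LYP-D3(BJ)/def2-SVP is 41.5 kcal/mol, for the acetyl member it is 38.7 kcal/mol, a gap of 2.8 kcal/mol with the acetyl member as the lower.

The barriers at ωB97M-V/def2-TZVP are 43.1 kcal/mol for the methoxy member and 39.4 kcal/mol for the acetyl member; the acetyl member's is the lower by 3.7 kcal/mol.

Set against B3LYP-D3(BJ)/def2-SVP, ωB97M-V/def2-TZVP moves the methoxy member's barrier by +1.6 kcal/mol and the acetyl member's by +0.7 kcal/mol; the gap between the two, counted as the acetyl member's barrier less the methoxy member's, changes from -2.8 kcal/mol to -3.7 kcal/mol, by 0.9 kcal/mol.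

Across 43 counted pairs of 48 reactions in this class, barriers move by 1.8 kcal/mol in the median, gaps by 0.2 kcal/mol, each taken without its sign; in eight of ten pairs the gap moves by 0.5 kcal/mol at most; among the 13 pairs with a called gap at B3LYP-D3(BJ)/def2-SVP the order is the same at ωB97M-V/def2-TZVP for 13, the other way round for none and too close to call for none; this pair is among those counted.

Turning to a further pair of the class, the gap at B3LYP-D3(BJ)/def2-SVP stands for the gap at ωB97M-V/def2-TZVP, give or take 0.5 kcal/mol in eight cases of ten; a single barrier is another matter: its median move, 1.8 kcal/mol, is at least twice the gap's, 0.2 kcal/mol; these numbers leave aside how near either level comes to the truth.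

This pair's gap moves by 0.9 kcal/mol, beyond the allowance of 0.5 kcal/mol; the pair's order holds: the acetyl member has the lower barrier at B3LYP-D3(BJ)/def2-SVP and at ωB97M-V/def2-TZVP.

How often such an estimate holds was counted on some computed cases of the class; for further cases it may hold less often.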